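`FC(F)(F)c1cccc([C:5]#[N+:3][O-:2])c1.COC(=O)[C:6]#[C:1]C(F)(F)F`

Two bonds have to be made, C5-C6 and O2-C1, and the reaction as drawn is `FC(F)(F)c1cccc([C:5]#[N+:3][O-:2])c1.COC(=O)[C:6]#[C:1]C(F)(F)F>>COC(=O)[c:6]1[c:5](-c2cccc(C(F)(F)F)c2)[n:3][o:2][c:1]1C(F)(F)F`. As drawn, from left to right, this step is a 1,3-dipolar cycloaddition of a nitrile oxide to an alkyne.

The left side holds two molecules. In the nitrile oxide, a benzene ring is joined to C5, C5 is triple-bonded to N3, and N3 carries O2. N3 has a formal plus charge and O2 a formal minus charge. The benzene ring also bears a trifluoromethyl group, meta to C5. The second molecule is a small alkyne in which C6 and C1 share the triple bond. C6 carries a methyl ester group through its carbonyl carbon, C1 carries a trifluoromethyl group, and neither alkyne carbon has a hydrogen.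

The right side is a single molecule built around a new ring of five atoms: O2, N3, C5, C6 and C1. C5-C6 is a new bond between the former nitrile oxide carbon and the alkyne carbon with the ester group. O2-C1 is a new bond between the oxygen and the alkyne carbon with the trifluoromethyl group. In the product, the ester group on C6 has the benzene ring on C5 as one neighbour and the trifluoromethyl group on C1 as the other. No bond is broken as drawn. C6-C1 and C5-N3, both triple on the left, are ring bonds on the right, and the formal charges on N3 and O2 are gone.

The comparison is of electronic energies in the gas phase; by reaction energy is meant the difference between the separate, relaxed molecules of the two sides; only the level of the energy changes: the geometries are those of B3LYP-D3(BJ)/def2-SVP. This step's reaction energy is -84.6 kcal/mol at B3LYP-D3(BJ)/def2-SVP and -88.2 kcal/mol at ωB97M-V/def2-TZVP; that is a shift of -3.6 kcal/mol. For this class (231 counted steps), the median shift is -3.5 kcal/mol and eight of ten fall between -4.5 kcal/mol and -2.6 kcal/mol; this step, one of those counted, lies inside that span. With a further step of this class in hand, the reaction energy at ωB97M-V/def2-TZVP is estimated as the one at B3LYP-D3(BJ)/def2-SVP less 3.5 kcal/mol, give or take 1.0 kcal/mol (how far the span above reaches from its median); that margin is on the change of level alone. For this step the rule yields -84.6 kcal/mol less 3.5 kcal/mol, that is -88.1 kcal/mol; the value computed at ωB97M-V/def2-TZVP is -88.2 kcal/mol, a gap of 0.1 kcal/mol, inside the margin.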